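`CO[C:5]([CH-:8][N+:4](C)=[CH2:2])=[C:7](C)[CH3:6]`

The bonds to be made and broken are H6-C2 and H6-C6, in the reaction as drawn: `CO[C:5]([CH-:8][N+:4](C)=[CH2:2])=[C:7](C)[CH3:6]>>CO/[C:5](=[CH:8]/[N:4](C)[CH3:2])[C:7](C)=[CH2:6]`. As drawn, from left to right, this step is a [1,6] shift of hydrogen from a methyl group, cis to the dipole on the far carbon of the vinyl group, to the methylene end of a vinyl azomethine ylide, giving an N-methyl-1-aminodiene. The reactant is a neutral molecule with two formal charges, a plus on N4 and a minus on C8. N4 holds a double bond to the methylene carbon C2, a single bond to C8 and a methyl group. C8 bears one hydrogen and is joined to C5, which carries a methoxy group and a double bond to C7. C7 bears two methyl groups, and C6, the carbon that holds H6, belongs to one of them. The product carries no formal charge. On its side H6-C2 is the new bond and H6-C6 is gone. N4-C2 drops to a single bond, and C2 is a methyl group on N4, which bears two methyl groups in all. C5-C8 rises to a double bond, C7-C5 drops to a single bond, and C6-C7 rises to a double bond. C6 is a methylene end with two hydrogens. The diene runs C6, C7, C5, C8, with N4 on C8, the methoxy group on C5 and a methyl group on C7. Reaction energies are differences between the reactant and the product, each at its lowest located minimum; electronic energies in the gas phase are used throughout; the geometries come from B3LYP-D3(BJ)/def2-SVP and stay the same at both levels. From M06-2X/def2-TZVP to ωB97M-V/def2-TZVP this step's reaction energy goes from -19.3 kcal/mol to -21.1 kcal/mol, a shift of -1.8 kcal/mol. Among the 127 steps counted for this class, the median shift is -1.7 kcal/mol, with eight of ten between -2.6 kcal/mol and -1.0 kcal/mol; among those counted, this step lies inside that span. For a further step of this class, the reaction energy at ωB97M-V/def2-TZVP is estimated as the one at M06-2X/def2-TZVP less 1.7 kcal/mol; 0.9 kcal/mol is the margin, that span's farthest reach from its median; what the margin covers is the shift's spread among the counted steps, not the error of either level; the margin, 0.9 kcal/mol, is more than half of the median's 1.7 kcal/mol: the rule tells which way the reaction energy shifts rather than by how much. This step by the rule: -19.3 kcal/mol less 1.7 kcal/mol comes to -21.0 kcal/mol, against -21.1 kcal/mol at ωB97M-V/def2-TZVP, a gap of 0.1 kcal/mol, inside the margin; without the median shift the two values lie 1.8 kcal/mol apart.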